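`[Cl:9][C:5][Cl:4].CC(C)(C(F)(F)F)[C:2]#[CH:3]>>CC(C)(C(F)(F)F)[C:2]1=[CH:3][C:5]1([Cl:9])[Cl:4]`

`[Cl:9][C:5][Cl:4].CC(C)(c1cc(F)cc(F)c1)[C:2]#[CH:3]>>CC(C)(c1cc(F)cc(F)c1)[C:2]1=[CH:3][C:5]1([Cl:9])[Cl:4]`

One class holds both reactions shown: taken from left to right as drawn, either one is an addition of a singlet carbene to an alkyne (a cyclopropene forms).

The same carbene stands on the left-hand side of the trifluoromethyl member and of the 3,5-difluorophenyl member: its carbon C5 carries the two chlorine atoms Cl4 and Cl9 and no third substituent. The other molecule on the left-hand side of each member is a terminal alkyne, with a triple bond between C2 and C3 and a hydrogen on C3. The right-hand side of each reaction holds one molecule in place of these two: a three-membered ring of C2, C3 and C5. Two bonds stand on the right-hand side that the left-hand side lacks: C5-C3 and C5-C2 form, and they join the carbene carbon to both alkyne carbons. The triple bond between C3 and C2 is gone, and a double bond within the ring joins these two atoms. The one changed group is a trifluoromethyl group in the trifluoromethyl member and a 3,5-difluorophenyl group in the 3,5-difluorophenyl member. On both sides of each reaction it sits on a quaternary carbon bonded to C2, a carbon that also bears two methyl groups. That quaternary carbon stands between the group and C2, so the group is bonded to no atom whose bonds change.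

A difference of 1.0 kcal/mol or less is too close to call; above that, the lower reaction energy is the more negative or less positive one; either member's reaction energy is a difference between the separate, relaxed molecules of the two sides: right-hand side less left-hand side; the reaction energies compared come from the single level B3LYP-D3(BJ)/def2-SVP, for the gas phase; reactants and products keep the structures optimised at B3LYP-D3(BJ)/def2-SVP, where their harmonic frequencies are computed as well; in the free energies the temperature is 298.15 K and each molecule is an ideal gas at 1 atm; both reactions join two molecules into one; the entropy lost with the free motion of two molecules enters only the free energy, with a plus sign.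

In electronic energy the reaction energy of the trifluoromethyl member is -74.4 kcal/mol and that of the 3,5-difluorophenyl member -74.3 kcal/mol; the two differ by 0.1 kcal/mol: too close to call.

The reaction energies in free energy are -59.0 kcal/mol (the trifluoromethyl member) and -57.8 kcal/mol (the 3,5-difluorophenyl member); the two differ by 1.2 kcal/mol, with the trifluoromethyl member the lower.

Subtracting the trifluoromethyl member's reaction energy from the 3,5-difluorophenyl member's gives the energy of a formal exchange: the 3,5-difluorophenyl member's reaction forwards, the trifluoromethyl member's backwards.

As the kind of energy changes, the trifluoromethyl member's reaction energy shifts by +15.4 kcal/mol, the 3,5-difluorophenyl member's by +16.5 kcal/mol: the difference goes from +0.1 kcal/mol to +1.2 kcal/mol, a change of 1.1 kcal/mol.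

For 177 counted pairs from 135 reactions of the class, this change of the kind of energy shifts a reaction energy by 15.8 kcal/mol and the difference within a pair by 0.5 kcal/mol, median sizes; in eight pairs out of ten the difference changes by at most 1.0 kcal/mol; 79 pairs can be ranked in electronic energy, and in free energy the ranking is unchanged in 53, reversed in none and lost, as too close, in 26; this pair is one of the pairs counted for the class.

Looking ahead to the next pair of this class, no correction is applied: the difference in electronic energy is taken over in free energy, and eight times out of ten that misses by 1.0 kcal/mol or less; of the 79 ranked pairs the ranking survives in 53; single reaction energies are shifted at least twice as much, 15.8 kcal/mol against 0.5 kcal/mol in the median; the 1.0 kcal/mol reflects how the differences scatter, not how accurate the harmonic treatment is.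

Held against that rule, this pair's difference changes by 1.1 kcal/mol, outside the rule's 1.0 kcal/mol; and a ranking is possible in free energy (the trifluoromethyl member lower) but not in electronic energy.

How often such an estimate holds was counted on some computed cases of the class; for further cases it may hold less often.

On the same geometries the more reliable ωB97M-V/def2-TZVP gives electronic reaction energies of -68.4 kcal/mol for the trifluoromethyl member and -68.1 kcal/mol for the 3,5-difluorophenyl member.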